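Which bonds change in `C[SiH:9](C)[O:8]/[CH:6]=[CH:3]\[CH:1]=[N:2]\C1CC1>>C[SiH:9](C)[N:2](C1CC1)/[CH:1]=[CH:3]\[CH:6]=[O:8]`, and how high is the barrier of that step?

N2-Si9 has to be made and O8-Si9 has to be broken. The step drawn here, read from left to right, is a 1,5-shift of a silyl group from oxygen to nitrogen. Start with the reactant, read along its chain from oxygen to nitrogen. O8 bears Si9 and is joined by a single bond to C6, C6 is doubly bonded to C3, C3 is singly bonded to C1, and C1 is doubly bonded to N2. Each of C1, C3 and C6 carries one hydrogen. Si9 carries two methyl groups and one hydrogen. N2 carries a cyclopropyl ring. In the product, N2-C1 drops to a single bond, C1-C3 rises to a double bond, C3-C6 drops to a single bond and C6-O8 rises to a double bond. N2 now bears Si9, C1 and the cyclopropyl ring, and O8 ends the chain as a carbonyl oxygen bonded to C6 alone.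

Both barriers are electronic energies in the gas phase, counted from the reactant at its lowest located minimum, on geometries from B3LYP-D3(BJ)/def2-SVP. This step's barrier is 11.9 kcal/mol at B3LYP/def2-SVP and 6.0 kcal/mol at B3LYP-D3(BJ)/def2-SVP: it moves by -5.9 kcal/mol. The 38 steps of its class computed alike show -1.7 kcal/mol in the median for that change, eight of ten between -4.1 kcal/mol and -1.0 kcal/mol: this step lies under the lower end of that span. Here the allowance outweighs the class's median move, -1.7 kcal/mol; the class's median added to the barrier at B3LYP/def2-SVP estimates the barrier at B3LYP-D3(BJ)/def2-SVP for a next step computed alike, 2.4 kcal/mol being the allowance: eight of ten or more of the counted steps lay inside. This step's own barriers, 11.9 kcal/mol at B3LYP/def2-SVP and 6.0 kcal/mol at B3LYP-D3(BJ)/def2-SVP, differ by 5.9 kcal/mol; the class's median added gives a sum of 10.2 kcal/mol, 4.2 kcal/mol away: outside the allowance. This step is itself among the 38 steps counted.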